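The forecaster could see the two reactants, `C[C:5]#[CH:2]` and `C#[C:3][C:1](N)=O`, the single product `C#[C:3]/[CH:2]=[C:5](/C)[C:1](N)=O`, and the list of bonds that change. It could see no length, no bond order and no energy of the saddle point. The drawn structures say this much. In the amide reactant C1 is the carbonyl carbon and C3 the alkynyl carbon bonded to it. In the other reactant C2 is the terminal alkyne carbon and C5 bears the methyl group. C5-C1 forms, C2-C3 forms and C1-C3 breaks. In the product C5 carries both the methyl group and the amide group, and C2 carries the ethynyl group. The four reacting atoms form a ring of four atoms at the transition state.

The forecaster reasoned that adding a sigma bond to a pi bond through four centres is electronically unfavourable. It thought that the bond between C1 and C3 would have to stretch before the new bonds could give much back. The forecaster judged that the energy released by the reaction would do little to help, since the distortion of both reactants should dominate. On the lengths, the forecaster argued that C3 could use its in-plane pi orbitals to bridge between C1 and C2, so that the bond to C2 should be the tighter of the two new ones. Attack at the terminal carbon was expected to place developing charge or radical character on the more substituted C5. The bond from C5 to C1 was expected to be the longer one, since the forecaster pictured the methyl group in its way and C1 as an acyl-like fragment being handed over. With the breaking bond stretched and the forming bonds partly made, the forecaster expected a central transition state.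

The energies are electronic energies at B3LYP-D3/TZVP in the gas phase, each side as the set optimised it, each molecule on its own: the energies and the saddle point come from the RGD1 data set, which assigned the saddle point to this reaction with a trained classifier and reports no path followed from it at a DFT level. Ours are the bond orders (Wiberg, IAO basis) and the IAO charges, at B3LYP-D3(BJ)/def2-SVP on the set's geometries.

The geometry of the four-membered ring comes before the energies. Between the methyl-bearing carbon and the carbonyl carbon, the optimised saddle point has C5-C1 measuring 1.76 Å at the transition state. The forecast of 2.15 Å for C5-C1 came out 0.39 Å too long. The other new contact appears with C2-C3 measuring 1.87 Å. On this second distance, the forecast of 1.85 Å for C2-C3 came out 0.02 Å too short, which counts as a hit. The bond that breaks is found with C1-C3 measuring 1.60 Å. The bond orders say how far each has changed: C5-C1 has made 61% of its change in bond order, C2-C3 has made 41% of its change in bond order, and C1-C3 has made 24% of its change in bond order. The guess that C1-C3 would have to stretch first does not hold: in bond order it lags behind both new bonds. Over all of them, the three forming and breaking bonds have made 42% of their change in bond order on average. As to where the saddle point stands between the two sides, the blind forecast that the transition state would be central holds: this is a central transition state.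

Now the energies. The calculation gives a reaction energy of -43.9 kcal/mol. The way back has a 119.5 kcal/mol reverse barrier above the product. In the forward direction the saddle point stands at a barrier of 75.5 kcal/mol above the separate reactants. The blind forecast of 86.0 kcal/mol for the barrier came out 10.5 kcal/mol too high.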